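Start with what the forecaster could see, and what it could not. It had the structures, the bonds that change, the level and the medium in hand, and it had no number from the calculation. You are in the same position now, so look at the reaction as drawn: `C[N-:9][N+:6]#[C:7]C(F)(F)F.C/[CH:3]=[CH:1]\C1OCCO1>>C[N:9]1[N:6]=[C:7](C(F)(F)F)[C@@H:3](C)[C@H:1]1C1OCCO1`.

The step drawn here, read from left to right, is a 1,3-dipolar cycloaddition of a nitrile imine to an alkene.

Partner A is `C[N-:9][N+:6]#[C:7]C(F)(F)F`, which bears N6, C7 and N9, and partner B is `C/[CH:3]=[CH:1]\C1OCCO1`, which bears C1 and C3.

What can you read off these drawings? In partner A, N9 carries a methyl group and a formal negative charge, N6 carries a formal positive charge, and C7 carries the trifluoromethyl group. Partner A is a chain of three atoms, N9, N6 and C7, and both ends of that chain must find a new neighbour. Partner B offers its two alkene carbons: C3 bears a methyl group, and C1 bears a five-membered ring with two oxygen atoms. Which bonds must change? Two bonds form, C7-C3 and N9-C1, and a new five-membered ring closes through N9, N6, C7, C3 and C1. C3-C1 drops to a single bond. In the product, N6 and C7 are joined by a drawn double bond, and every substituent stays on the atom that brought it.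

What can a mind do with that and nothing else? The forecaster reasoned that the trifluoromethyl group would make C7 the electrophilic end of the chain. It thought that N9 would be the nucleophilic end. It expected C7-C3 to be the shorter of the two forming bonds at the transition state, with N9-C1 the longer one. The forecaster reasoned that a step joining two molecules should pay an entropic penalty in free energy. It thought the electronic barrier would be modest, and it expected the penalty to come on top of that. The forecaster judged the step strongly exergonic, with two pi bonds traded for two sigma bonds. It concluded that the transition state should come early, with both forming bonds still long.

Now you can lay the calculation beside those thoughts, one item at a time. How high is the climb? What follows is free energy (harmonic, 1 atm) at B3LYP-D3(BJ)/def2-TZVP on geometries from B3LYP-D3(BJ)/def2-SVP in the gas phase, with each barrier counted from the separated molecules, wherever nothing else is named. The calculation gives a 19.4 kcal/mol barrier above the separated molecules, in free energy (harmonic, 1 atm) at B3LYP-D3(BJ)/def2-TZVP//B3LYP-D3(BJ)/def2-SVP in the gas phase. The blind forecast of 22.0 kcal/mol for the barrier in free energy (harmonic, 1 atm) above the separated molecules at B3LYP-D3(BJ)/def2-TZVP//B3LYP-D3(BJ)/def2-SVP in the gas phase turned out 2.6 kcal/mol too high.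

And the far side of that climb? Next comes a reaction energy that comes to -41.9 kcal/mol between the separate, relaxed molecules of the two sides, in free energy (harmonic, 1 atm) at B3LYP-D3(BJ)/def2-TZVP//B3LYP-D3(BJ)/def2-SVP in the gas phase.

What does the path look like between the two ends? The path runs in one stage. Its saddle point has a single imaginary frequency of 260i cm-1. Of the stretching of the two forming bonds in the imaginary mode, C7-C3 makes up 58%.

Now take the forming bonds one at a time, starting on the carbon side. The optimised structure has C7-C3 at 2.39 Å at the transition state. The forecast of 2.20 Å for C7-C3 turned out 0.19 Å too short. On the nitrogen side, the same structure has N9-C1 at 2.44 Å. The forecast of 2.40 Å for N9-C1 turned out 0.04 Å too short, which counts as a hit. For scale, the finished ring has C7-C3 at 1.52 Å at the product end of the path and N9-C1 at 1.47 Å.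

What does it cost to bring each partner into its shape at the saddle point? The electronic distortion energy of partner A at B3LYP-D3(BJ)/def2-SVP in the gas phase, 10.3 kcal/mol, is larger than that of partner B, 3.7 kcal/mol. Once the two meet, the calculation finds an electronic interaction energy of -15.2 kcal/mol between the two distorted partners at the transition state at B3LYP-D3(BJ)/def2-SVP in the gas phase.

How far have the bonds come, then? By bond order is meant the Wiberg bond order in the IAO basis, by charge the IAO charge, at B3LYP-D3(BJ)/def2-SVP. Look at the bonds of the old framework to begin with: at the saddle point you find a bond order of 2.00 for C7-N6 at the transition state, a bond order of 1.68 for C3-C1 and a bond order of 1.55 for N9-N6. The new bonds stand at a bond order of 0.22 for C7-C3 and a bond order of 0.18 for N9-C1. C7-C3 has covered 22% of the way to its product bond order, and N9-C1 has covered 18% of the way to its product bond order. C7-C3 and N9-C1 are about equally far along at the transition state. On average the two forming bonds stand at 20% of their change in bond order at the transition state. The blind forecast that the transition state would be early holds: the saddle point is early. For steps of this kind the more reliable ωB97M-V/def2-TZVP puts the reaction energy about 12 kcal/mol lower than B3LYP-D3(BJ)/def2-TZVP does, which would make it about -54 kcal/mol in free energy for this step.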